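`c1[nH][cH:2][cH:9][c:8]1[OH:5]`

The bonds that have to change in this step are few. O5-H5 breaks and C9-H5 forms: the hydrogen of the hydroxyl group leaves O5 and arrives at C9, the ring carbon next to the carbon C8 that carries the oxygen. The reactant is `c1[nH][cH:2][cH:9][c:8]1[OH:5]`, a five-membered ring with one nitrogen and a hydroxyl group on C8. The product is `C1=[C:8]([O-:5])[CH2:9][CH+:2]N1`, drawn with a negative formal charge on O5 and a positive formal charge on C2, the neighbour of C9 on the side of the nitrogen. C9 holds two hydrogens in the product, and as drawn it has only single bonds to its neighbours in the ring.

At the saddle point, four of the five named atoms form a ring: H5, O5, C8 and C9. C2 lies outside that ring, and it belongs to one of the bonds that change.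

The saddle point and the minima on both sides of it were optimised at B3LYP-D3(BJ)/def2-SVP in the gas phase. Every other level discussed below is a single point on those optimised structures. Two questions are open for this case. How high is the barrier for passing a hydrogen across such a ring of reacting atoms? And how does that number differ among the three levels applied to this saddle point?

A convention comes before any energy: unless something else is named, an energy here is an electronic energy at B3LYP-D3(BJ)/def2-SVP in the gas phase, and a barrier is counted from the minimum at the reactant end of the path.

The shifts are taken before the barriers themselves, starting with the level that keeps the basis set of the geometry. For this saddle point, going from B3LYP-D3(BJ)/def2-SVP to B3LYP/def2-SVP//B3LYP-D3(BJ)/def2-SVP, in electronic energy in the gas phase, moves the barrier, counted from the minimum at the reactant end of the path, by 0.1 kcal/mol, which counts as about the same. The remaining level differs from the geometry's own in two parts of its name. Here, going from B3LYP-D3(BJ)/def2-SVP to ωB97M-V/def2-TZVP//B3LYP-D3(BJ)/def2-SVP, in electronic energy in the gas phase, raises the barrier, counted from the minimum at the reactant end of the path, by 2.7 kcal/mol. Nothing beyond these three levels and this one saddle point is shown by the two shifts, and which number is the right one is left open.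

With the levels in the same order, the barrier in electronic energy above the minimum at the reactant end of the path in the gas phase, always with the saddle point and the minima on both sides as optimised at B3LYP-D3(BJ)/def2-SVP, comes to 75.4 kcal/mol at B3LYP-D3(BJ)/def2-SVP, 75.5 kcal/mol at B3LYP/def2-SVP and 78.1 kcal/mol at ωB97M-V/def2-TZVP.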